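`COC(=O)[C:9]#[N+:1][N-:6]C.CN(C)C(=O)[C:3]#[CH:5]`

C9-C5 and N6-C3 are the bonds to look for in the reaction as drawn: `COC(=O)[C:9]#[N+:1][N-:6]C.CN(C)C(=O)[C:3]#[CH:5]>>COC(=O)[c:9]1[n:1][n:6](C)[c:3](C(=O)N(C)C)[cH:5]1`.

The step drawn here, read from left to right, is a 1,3-dipolar cycloaddition of a nitrile imine to an alkyne.

The left side holds two molecules. One is the nitrile imine, with a methyl ester group on C9, a triple bond from C9 to N1, and a methyl group on N6; the formal plus charge stands on N1 and the formal minus charge on N6. The other is a terminal alkyne with the triple bond C5-C3, where C3 carries the dimethylamide group and C5 carries a hydrogen. The right side holds one molecule, a pyrazole: a five-membered ring of C9, N1, N6, C3 and C5, drawn with no formal charges. C9-C5 is a new bond, and it joins the ester-bearing carbon of the nitrile imine to the hydrogen-bearing end of the alkyne. N6-C3 is a new bond as well, and it joins the methyl-bearing nitrogen to the amide-bearing carbon. Every atom of the left side stands on the right, and no pair of bonded atoms comes apart. Written with alternating double bonds, the ring has a double bond at C9-N1, where the left side has a triple bond, and a double bond at C5-C3, where the left side also has a triple bond.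

The class is one in which two molecules become one; a single level serves throughout, B3LYP-D3(BJ)/def2-SVP in the gas phase, for geometries and harmonic frequencies too; both reaction energies are taken between the separate, relaxed molecules of the two sides, the reactant side's energy being taken off the product side's; each species counts as an ideal gas at 1 atm, 298.15 K. This step has an electronic reaction energy of -117.0 kcal/mol; in free energy it stands at -95.9 kcal/mol: a correction of +21.1 kcal/mol. +16.6 kcal/mol is the entropy term by itself: two freely moving molecules have become one, which trades translation and rotation for vibration; zero-point energy and thermal enthalpy make up the other +4.5 kcal/mol of the correction. For the 22,021 computed steps of whatever class in which two molecules become one, the largest with 28 non-hydrogen atoms, the middle one of the corrections is +18.1 kcal/mol; four in five stay between +16.1 kcal/mol and +19.7 kcal/mol; without a class to go by, the estimate is the electronic reaction energy plus 18.1 kcal/mol, give or take 2.0 kcal/mol. That count is mostly of cycloadditions, though, and a whole class of any kind can lie outside its margin, often at about 15 kcal/mol. In this one class 384 steps are counted: median correction +20.0 kcal/mol, four fifths of them between +18.5 kcal/mol and +21.5 kcal/mol; this step lies inside that range. Knowing the class sharpens the estimate: add 20.0 kcal/mol to the electronic reaction energy of a further step to reach the one in free energy, margin 1.5 kcal/mol (how far that range reaches from its median); a margin here is on the correction alone, not on the reaction energy's own accuracy. For this step the coarser estimate is -98.9 kcal/mol, the computed value -95.9 kcal/mol: 3.0 kcal/mol away, outside the coarser rule's margin of 2.0 kcal/mol. By the class's rule the estimate is -117.0 kcal/mol plus 20.0 kcal/mol, or -97.0 kcal/mol: a gap of 1.1 kcal/mol to the computed -95.9 kcal/mol, inside that rule's margin of 1.5 kcal/mol; of the two the class's rule lands nearer.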